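`CC[c:3]1o[cH:2][cH:6][cH:1]1.Fc1cc(F)cc([CH:7]=[O:5])c1`

What happens to this reaction when the 3,5-difluorophenyl group on C7 is replaced by a 2-chlorophenyl group?

Start with the drawing, `CC[c:3]1o[cH:2][cH:6][cH:1]1.Fc1cc(F)cc([CH:7]=[O:5])c1>>CC[C@:3]12O[C@H:2]([CH:6]=[CH:1]1)[C@@H:7](c1cc(F)cc(F)c1)[O:5]2`. The five-membered ring of `CC[c:3]1[cH:1][cH:6][cH:2]o1` carries an ethyl group on C3 and a hydrogen on C2, and the aldehyde `[O:5]=[CH:7]c1cc(F)cc(F)c1` carries its 3,5-difluorophenyl group on C7. Two bonds form: C2-C7 joins a ring carbon to the aldehyde carbon, and C3-O5 joins the ethyl-bearing carbon to the aldehyde oxygen. Meanwhile C7-O5 drops to a single bond and C6-C1 rises to a double bond.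

The varied group therefore sits directly on an atom that gains a bond. In the other member the aldehyde is `[O:5]=[CH:7]c1ccccc1Cl`. Its chlorine stands on the ring carbon next to the one bound to C7. The two fluorines of the 3,5-difluorophenyl group stand one ring carbon beyond those neighbours. The ethyl-bearing partner is the same in both reactions.

That leaves several open questions. How high is each barrier? Does the new bond at C7 look different at the transition state? What about C3-O5? Where does each step end?

For the energies, the level is ωB97M-V/def2-TZVP//B3LYP-D3(BJ)/def2-SVP in the gas phase, the energies are given in electronic energy and a barrier is counted from the separated molecules, unless something else is named. In the calculation, from the 2-chlorophenyl member to the 3,5-difluorophenyl member the barrier in electronic energy above the separated molecules at ωB97M-V/def2-TZVP//B3LYP-D3(BJ)/def2-SVP in the gas phase goes up by 1.2 kcal/mol, from 19.4 kcal/mol to 20.6 kcal/mol.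

Now to the transition states, where we need bond orders, and the bond orders are of Wiberg's kind, in the IAO basis, at B3LYP-D3(BJ)/def2-SVP. The changed group stands on C7. The bond to inspect is therefore C2-C7, and then C3-O5. Set side by side, the two members are about the same in the C2-C7 distance, the C3-O5 distance, the mean share of their change in bond order that the two forming bonds have made and the synchronicity, all at the transition state. Taking the two forming bonds against each other, at the transition state of the 3,5-difluorophenyl member, C3-O5 is less advanced than C2-C7. As for the place on the path, the transition state is central in both members.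

Next come the ends of the two steps. The new bonds close a bicyclic product in each case, `CC[C@@]12C=C[C@@H](O1)[C@@H](c1cc(F)cc(F)c1)O2` for the 3,5-difluorophenyl member and `CC[C@]12C=C[C@H](O1)[C@H](c1ccccc1Cl)O2` for the 2-chlorophenyl member. Here the calculation finds that the reaction energy in electronic energy between the separate, relaxed molecules of the two sides at ωB97M-V/def2-TZVP//B3LYP-D3(BJ)/def2-SVP in the gas phase for the 2-chlorophenyl member, -1.3 kcal/mol, is lower than that for the 3,5-difluorophenyl member, 0.1 kcal/mol.

Finally, the method that produced the geometries has barriers of its own, and the barrier in electronic energy above the separated molecules at B3LYP-D3(BJ)/def2-SVP in the gas phase for the 2-chlorophenyl member, 19.3 kcal/mol, is lower than that for the 3,5-difluorophenyl member, 20.6 kcal/mol.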